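Which bonds are made and which are lost when the two molecules of `CC(=O)[C:4]#[N+:9][S-:3].CC[C:2](C1CC1)=[O:5]>>CC[C@@:2]1(C2CC2)[S:3][N:9]=[C:4](C(C)=O)[O:5]1` become one, and what sits at the reacting atoms?

As drawn, from left to right, this step is a 1,3-dipolar cycloaddition of a nitrile sulfide to a carbonyl group.

C4-O5 and S3-C2 are the two bonds to be made. Two further bonds change as drawn: C4-N9 is a triple bond on the reactant side and a double bond on the product side, and O5-C2 drops to a single bond. What is gone in each is one bond of a multiple bond, and no pair of atoms comes apart. The nitrile sulfide `CC(=O)[C:4]#[N+:9][S-:3]` is an open chain with a formal positive charge on N9, a formal negative charge on S3 and an acetyl group on C4. The ketone `CC[C:2](=[O:5])C1CC1` has its carbonyl group between C2 and O5, and the reacting carbon C2 carries an ethyl group and a cyclopropyl group. The product `CC[C@:2]1(C2CC2)[O:5][C:4](C(C)=O)=[N:9][S:3]1` holds a five-membered ring of one oxygen, one sulfur, one nitrogen and two carbons, and it bears no formal charge. In this product C2 is a stereocentre, drawn as one enantiomer.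

The class is one in which two molecules become one; the two reaction energies told here are taken between the separate, relaxed molecules of the two sides, as the product side's energy less the reactant side's; the geometries, the harmonic frequencies and the energies all come from one level, B3LYP-D3(BJ)/def2-SVP in the gas phase. This step's reaction energy: -29.9 kcal/mol in electronic energy, -26.7 kcal/mol with zero-point energy; the correction is +3.2 kcal/mol. Every vibration keeps some energy even at absolute zero, its zero-point energy; one molecule made from two has more vibrations than the two had together. Whatever the class, over 22,029 computed steps in which two molecules become one, the largest with 28 non-hydrogen atoms, around a median of +4.5 kcal/mol, four in five of the corrections lie from +3.4 kcal/mol to +5.6 kcal/mol; a step of an unknown class can go by this: add 4.5 kcal/mol to its electronic reaction energy, give or take 1.1 kcal/mol. That margin comes from the classes counted, most of them cycloadditions, and holds less often outside them. In this one class 63 steps are counted: median correction +3.7 kcal/mol, four fifths of them between +3.1 kcal/mol and +4.6 kcal/mol; the step told here stands inside that range. The reaction energy with zero-point energy of a further step of this class is estimated by its electronic reaction energy plus 3.7 kcal/mol, the margin being 0.9 kcal/mol, that range's farthest reach from its median; both margins are on the correction between the two kinds of energy, neither on the level's own error. On this step the coarser rule gives -25.4 kcal/mol against -26.7 kcal/mol computed: 1.3 kcal/mol apart, outside the coarser rule's margin of 1.1 kcal/mol. By the class's rule the estimate is -29.9 kcal/mol plus 3.7 kcal/mol, or -26.2 kcal/mol: a gap of 0.5 kcal/mol to the computed -26.7 kcal/mol, inside that rule's margin of 0.9 kcal/mol; here the class's rule comes nearer. For steps of this kind the more reliable ωB97M-V/def2-TZVP puts the electronic reaction energy about 10 kcal/mol lower than B3LYP-D3(BJ)/def2-SVP does, which would make it about -40 kcal/mol for this step.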